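What has to happen to the bonds in `Oc1ccc([C@H:3]([CH2:2][CH:1]=[CH2:5])[CH:8]=[CH2:7])cc1>>Oc1ccc(/[CH:3]=[CH:8]/[CH2:7][CH2:5][CH:1]=[CH2:2])cc1`, and how high is the barrier?

Start with the bonds that have to be made and broken: C5-C7 forms and C2-C3 breaks. Now read the left side to see where those atoms stand. C3 is the carbon that carries a hydrogen, the phenol ring, C2 and C8, and it is the stereocentre of the reactant. C2 is a methylene group joined to C1, and C1 is double-bonded to the terminal methylene C5. C8 is the vinyl carbon on C3, double-bonded to the terminal methylene C7. Walk along the chain and you meet C5, C1, C2, C3, C8 and C7, six carbons in a row with a double bond at each end. So the two terminal carbons C5 and C7 are the ones that join, and the bond that is lost is the middle one of the chain, C2-C3.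

Each terminal carbon has to give up its double bond to take the new one: C5-C1 drops to a single bond and C8-C7 drops to a single bond. The two carbons of the broken bond take up the slack: C1-C2 rises to a double bond and C3-C8 rises to a double bond.

The right side shows the result as drawn. C2 is now the terminal methylene of an alkene, and C7 and C5 are two adjacent methylene groups in the chain. C3 keeps its hydrogen and stands directly on the phenol ring, in a trans double bond to C8, and the stereocentre is gone. The hydroxyl group and the ring keep all their bonds, and no hydrogen changes its carbon, so the product is an isomer of the reactant.

All six changes belong to one step with one saddle point. There the reacting atoms form a ring of six atoms, C5, C1, C2, C3, C8 and C7, in the shape of a boat. How high is that saddle point?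

Energies are electronic, at B3LYP-D3(BJ)/def2-SVP; the barrier is counted from the minimum at the reactant end of the path; each number in a solvent rests on single points at the gas-phase geometries and is set against the gas phase; 0.5 kcal/mol or less counts as about the same. The calculation finds a barrier of 34.0 kcal/mol in the gas phase. For acetonitrile, the conductor-like model lowers the barrier by 0.3 kcal/mol; SMD lowers it by 0.7 kcal/mol: the first counts as about the same as in the gas phase. For toluene, the conductor-like model lowers the barrier by 0.2 kcal/mol; SMD lowers it by 0.4 kcal/mol: both count as about the same as in the gas phase. In the conductor-like model the barrier comes out about the same in acetonitrile and in toluene: 0.1 kcal/mol apart. By charge is meant the IAO charge. The labelled atoms are the carbons C5, C1, C2, C3, C8 and C7 of the chain as drawn: C5-C7 forms, C2-C3 breaks, C1-C2 rises to a double bond, C3-C8 rises to a double bond, C5-C1 drops to a single bond and C8-C7 drops to a single bond. At the transition state the labelled atoms bear about as much charge, signs aside, as at the reactant end of the path. Of every 100 steps computed alike whose labelled atoms bear about as much charge, signs aside, at the transition state, acetonitrile in the conductor-like model lowers the barrier in 51, leaves it about the same in 33 and raises it in 16: this step is one of the 33 with about the same barrier; in SMD acetonitrile lowers this step's barrier. B3LYP-D3(BJ)/def2-SVP puts this step's gas-phase barrier too low: on the same geometries ωB97M-V/def2-TZVP gives 43.4 kcal/mol.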